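`CN1[CH2:9][CH:5]=[C:2](Br)[CH2:8]1`

A: The ring nitrogen carries a methyl group and stands between C9 and C8. C9 holds H9, C8 holds H8, and the bromine sits on C2, next to C8. As drawn: `CN1[CH2:9][CH:5]=[C:2](Br)[CH2:8]1>>Cn1[cH:9][cH:5][c:2](Br)[cH:8]1.[H][H]`.

B: Which bonds change?

A: H9-C9 and C8-H8 break and H9-H8 forms. C9-C5 and C2-C8 gain double-bond character, and C5-C2 drops to a single bond.

A: As drawn, from left to right, this step is a loss of dihydrogen from a five-membered ring (a 1,4-elimination across the ring).

B: What would one expect from the structures alone?

A: The forecaster pictured electrons moving in a cycle through C9, C5, C2 and C8 on a thermally allowed path. It reasoned that the departing hydrogens would have to lean toward one another across the ring. The forecaster concluded that this lean would make the climb costly even on an allowed path.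

B: And the overall energy of the step?

A: The forecaster reasoned that the bond changes alone would cost energy. The forecaster thought the new aromatic ring would largely cancel that cost. It expected the step to be slightly downhill overall.

B: Now the numbers.

A: For all of them, barriers are counted from the reactant at its lowest located minimum; unless something else is named they are given in electronic energy, in the gas phase, at ωB97M-V/def2-TZVP//B3LYP-D3(BJ)/def2-SVP. The calculation gives a barrier in electronic energy above the reactant at its lowest located minimum at ωB97M-V/def2-TZVP//B3LYP-D3(BJ)/def2-SVP in the gas phase that comes to 49.0 kcal/mol. On that climb, the blind forecast of 43.0 kcal/mol for the barrier in electronic energy above the reactant at its lowest located minimum at ωB97M-V/def2-TZVP//B3LYP-D3(BJ)/def2-SVP in the gas phase was 6.0 kcal/mol too low.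

B: What happens with zero-point energy?

A: That correction brings a barrier in electronic energy with zero-point energy above the reactant at its lowest located minimum at ωB97M-V/def2-TZVP//B3LYP-D3(BJ)/def2-SVP in the gas phase that comes to 44.6 kcal/mol.

B: Enthalpy?

A: The next kind of energy shows a barrier in enthalpy above the reactant at its lowest located minimum at ωB97M-V/def2-TZVP//B3LYP-D3(BJ)/def2-SVP in the gas phase that comes to 44.1 kcal/mol.

B: And free energy?

A: Here we have a barrier in free energy (harmonic, 1 atm) above the reactant at its lowest located minimum at ωB97M-V/def2-TZVP//B3LYP-D3(BJ)/def2-SVP in the gas phase that comes to 45.1 kcal/mol. The low-mode treatment has a barrier in free energy (low modes after Grimme, 1 atm) above the reactant at its lowest located minimum at ωB97M-V/def2-TZVP//B3LYP-D3(BJ)/def2-SVP in the gas phase that comes to 45.0 kcal/mol.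

B: What does a standard state do?

A: It names the reference for a free energy: a fixed pressure for a gas, a fixed concentration for a dissolved species. The molar state shows a barrier in free energy (harmonic, 1 M) above the reactant at its lowest located minimum at ωB97M-V/def2-TZVP//B3LYP-D3(BJ)/def2-SVP in the gas phase that comes to 45.1 kcal/mol. The low-mode treatment on that state has a barrier in free energy (low modes after Grimme, 1 M) above the reactant at its lowest located minimum at ωB97M-V/def2-TZVP//B3LYP-D3(BJ)/def2-SVP in the gas phase that comes to 45.0 kcal/mol.

B: Same geometries, other levels?

A: The barrier in electronic energy above the reactant at its lowest located minimum in the gas phase, always with the saddle point and the minima on both sides as optimised at B3LYP-D3(BJ)/def2-SVP, comes to 46.7 kcal/mol at B3LYP-D3(BJ)/def2-SVP, 47.6 kcal/mol at B3LYP-D3(BJ)/def2-TZVP, 46.1 kcal/mol at PBE0-D3(BJ)/def2-TZVP, 50.4 kcal/mol at ωB97X-D/def2-TZVP and 49.0 kcal/mol at ωB97M-V/def2-TZVP.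

B: Counted against the geometry's own level?

A: Going from B3LYP-D3(BJ)/def2-SVP to B3LYP-D3(BJ)/def2-TZVP//B3LYP-D3(BJ)/def2-SVP, in electronic energy in the gas phase, moves the barrier, counted from the reactant at its lowest located minimum, by 1.0 kcal/mol, which counts as about the same. Next, going from B3LYP-D3(BJ)/def2-SVP to PBE0-D3(BJ)/def2-TZVP//B3LYP-D3(BJ)/def2-SVP, in electronic energy in the gas phase, moves the barrier, counted from the reactant at its lowest located minimum, by 0.6 kcal/mol, which counts as about the same. Then, going from B3LYP-D3(BJ)/def2-SVP to ωB97X-D/def2-TZVP//B3LYP-D3(BJ)/def2-SVP, in electronic energy in the gas phase, raises the barrier, counted from the reactant at its lowest located minimum, by 3.7 kcal/mol.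

B: Where does the step lead?

A: The path ends with a 5.8 kcal/mol reaction energy in electronic energy between the minima at the two ends of the path at ωB97M-V/def2-TZVP//B3LYP-D3(BJ)/def2-SVP in the gas phase. It also carries a 4.2 kcal/mol reaction energy in electronic energy between the minima at the two ends of the path at B3LYP-D3(BJ)/def2-SVP in the gas phase. The separated molecules show a 7.2 kcal/mol reaction energy in electronic energy between the separate, relaxed molecules of the two sides at ωB97M-V/def2-TZVP//B3LYP-D3(BJ)/def2-SVP in the gas phase. The blind forecast of -3.0 kcal/mol for the reaction energy in electronic energy between the separate, relaxed molecules of the two sides at ωB97M-V/def2-TZVP//B3LYP-D3(BJ)/def2-SVP in the gas phase was 10.2 kcal/mol too low.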